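A: Read the structures as drawn: `CC(=O)OC[N+:6]([C-:7](C)[CH:5]=[CH2:9])=[CH2:1]>>CC(=O)OC[N:6]1[C:7](C)=[CH:5][CH2:9][CH2:1]1`. N6 carries the acetoxymethyl group, holds the formal positive charge and is double-bonded to the methylene end C1. Next to N6 stands C7, with the formal negative charge; it carries a methyl group and a vinyl group, made of C5 and the methylene end C9.

B: So the two methylene ends are C1 and C9. What has to change to reach the product?

A: C1-C9 forms. C7-C5 rises to a double bond. N6-C1 drops to a single bond, and C5-C9 drops to a single bond. The product is drawn neutral, with a five-membered ring of N6, C7, C5, C9 and C1. The acetoxymethyl group stays on N6 and the methyl group stays on C7.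

B: And the name of the step?

A: The step drawn here, read from left to right, is a 1,5-electrocyclisation of a C-vinyl azomethine ylide.

B: Where do the structures in the calculation come from?

A: The saddle point and the minima on both sides were optimised at B3LYP-D3(BJ)/def2-SVP. Every other level is a single point on those geometries.

B: Then two things are open. How far does each other level shift the barrier from the value at the geometry's own level? And how high is the barrier at each level?

A: Shifts come first. Unless something else is named, barriers are counted from the reactant at its lowest located minimum and given in electronic energy, in the gas phase, at B3LYP-D3(BJ)/def2-SVP.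

B: Which level opens the series?

A: Set against B3LYP-D3(BJ)/def2-SVP, B3LYP/6-31G(d)//B3LYP-D3(BJ)/def2-SVP moves the barrier, counted from the reactant at its lowest located minimum, by 0.5 kcal/mol: the two values count as about the same; both barriers are in electronic energy in the gas phase.

B: And the next level in line?

A: Set against B3LYP-D3(BJ)/def2-SVP, B3LYP/def2-SVP//B3LYP-D3(BJ)/def2-SVP moves the barrier, counted from the reactant at its lowest located minimum, by 0.4 kcal/mol: the two values count as about the same; both barriers are in electronic energy in the gas phase.

B: Then the two levels with the third basis set.

A: Set against B3LYP-D3(BJ)/def2-SVP, B3LYP-D3(BJ)/def2-TZVP//B3LYP-D3(BJ)/def2-SVP moves the barrier, counted from the reactant at its lowest located minimum, by 0.8 kcal/mol: the two values count as about the same; both barriers are in electronic energy in the gas phase. On that same basis set, another functional comes in: set against B3LYP-D3(BJ)/def2-SVP, ωB97X-D/def2-TZVP//B3LYP-D3(BJ)/def2-SVP moves the barrier, counted from the reactant at its lowest located minimum, by 0.3 kcal/mol: the two values count as about the same; both barriers are in electronic energy in the gas phase.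

B: What are the barriers themselves, in the same order?

A: Level after level on the same structures (the saddle point and the minima on both sides, from B3LYP-D3(BJ)/def2-SVP), the barrier in electronic energy above the reactant at its lowest located minimum in the gas phase reads 10.1 kcal/mol at B3LYP-D3(BJ)/def2-SVP, 9.6 kcal/mol at B3LYP/6-31G(d), 10.5 kcal/mol at B3LYP/def2-SVP, 10.9 kcal/mol at B3LYP-D3(BJ)/def2-TZVP and 9.8 kcal/mol at ωB97X-D/def2-TZVP.

B: And the reaction energy of the step, level by level?

A: From the geometry's own level, the step comes out with a -45.3 kcal/mol reaction energy in electronic energy between the reactant and the product, each at its lowest located minimum at B3LYP-D3(BJ)/def2-SVP in the gas phase. The first two single points give a -48.1 kcal/mol reaction energy in electronic energy between the reactant and the product, each at its lowest located minimum at B3LYP/6-31G(d)//B3LYP-D3(BJ)/def2-SVP in the gas phase and a -45.4 kcal/mol reaction energy in electronic energy between the reactant and the product, each at its lowest located minimum at B3LYP/def2-SVP//B3LYP-D3(BJ)/def2-SVP in the gas phase. The remaining two give a -42.0 kcal/mol reaction energy in electronic energy between the reactant and the product, each at its lowest located minimum at B3LYP-D3(BJ)/def2-TZVP//B3LYP-D3(BJ)/def2-SVP in the gas phase and a -51.3 kcal/mol reaction energy in electronic energy between the reactant and the product, each at its lowest located minimum at ωB97X-D/def2-TZVP//B3LYP-D3(BJ)/def2-SVP in the gas phase.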